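What path does `C/[C:8](N)=[CH:6]/[C@@:5](C)(N)[CH:1]=O>>C[C@@:8](N)([CH:1]=O)/[CH:6]=[C:5](/C)N` take, and how high is its barrier?

Let us take it slowly, starting from the drawing. C5 carries a methyl group, an amino group and the formyl carbon C1, and it is joined to C6. C6 holds one hydrogen and is double-bonded to C8. C8 carries a methyl group and an amino group of its own. Comparing the two sides, C8-C1 forms and C5-C1 breaks, while C5-C6 rises to a double bond and C8-C6 drops to a single bond. So the formyl carbon moves from one end of the three-carbon unit to the other. C1, C5, C6 and C8 are the reacting atoms, and they form a ring of four atoms at the transition state.

What might one expect from these structures alone? The forecaster reasoned that C5 and C8 bear the same substituents. It concluded that reactant and product would be the same compound apart from an inverted stereocentre. The path should then be symmetric about its transition state. The forecaster inferred that the two bonds would change together and that the transition state would be central. It pictured a single stage with no intermediate on the way. For the height, the forecaster argued that the nitrogen lone pairs and the carbonyl would make a partly dissociated transition state more affordable than in a bare hydrocarbon. It also reasoned that the migrating carbon would still have to pass over C6 with both partial bonds long, and that this would limit the saving.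

Now we can turn to the calculation. The level is B3LYP-D3(BJ)/def2-SVP in the gas phase and the energies are given in electronic energy, unless something else is named; a barrier is counted from the minimum at the reactant end of the path. By bond order is meant the Wiberg bond order in the IAO basis.

Take C8-C1 and C5-C1 as the two bonds to watch. 25% into the stretch of the path in which the bonds change, the electronic energy at B3LYP-D3(BJ)/def2-SVP in the gas phase stands at 46.0 kcal/mol above the minimum at the reactant end of the path; C8-C1 is 2.40 Å long (bond order 0.13), C5-C1 is 1.88 Å long (0.60).

Where does the transition state lie? The transition state lies at 54% of the stretch of the path in which the bonds change. The blind forecast that the transition state would be central holds: judged by how far the bond changes have come, the transition state is central.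

How high is that saddle point? The climb to it comes out as a barrier in electronic energy above the minimum at the reactant end of the path at B3LYP-D3(BJ)/def2-SVP in the gas phase that comes to 53.4 kcal/mol. Next to that stands a barrier in electronic energy above the minimum at the reactant end of the path at ωB97M-V/def2-TZVP//B3LYP-D3(BJ)/def2-SVP in the gas phase that comes to 63.1 kcal/mol. On the height, the blind forecast of 33.0 kcal/mol for the barrier in electronic energy above the minimum at the reactant end of the path at B3LYP-D3(BJ)/def2-SVP in the gas phase was 20.4 kcal/mol too low.

Do the two bonds change together or one after the other? The blind forecast that the two bonds would change together along the path does not hold: along the path C8-C1 lags behind C5-C1. In numbers, C5-C1 reaches half of its change at 32% of the stretch of the path in which the bonds change; C8-C1 reaches half of its change at 71% of that stretch.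

Looking at the whole profile, the blind forecast that the path would run in one stage holds: the path has a single stage.

Now return to the same two bonds, C8-C1 and C5-C1. 74% into the stretch of the path in which the bonds change, the electronic energy at B3LYP-D3(BJ)/def2-SVP in the gas phase stands at 48.5 kcal/mol above the minimum at the reactant end of the path; C8-C1 is 1.92 Å long (bond order 0.53), C5-C1 is 2.40 Å long (0.17). At 74% of that stretch the path is not yet at its end: the energy there lies 46.7 kcal/mol above the minimum at the product end of the path. The step has a reaction energy in electronic energy between the minima at the two ends of the path at B3LYP-D3(BJ)/def2-SVP in the gas phase that comes to 1.8 kcal/mol.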